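How high is the barrier in `[CH:3]#[N+:9][CH2-:4].COC(OC)[C:7]#[CH:2]>>COC(OC)[C:7]1=[CH:2][CH:3]=[N:9][CH2:4]1`, and what does its transition state look like?

The forecaster thought at once that the molecule on the left with the charged nitrogen should be among the most reactive of dipoles. Let us read the drawing atom by atom, as you would at the board. As drawn, from left to right, this step is a 1,3-dipolar cycloaddition of a nitrile ylide to an alkyne. Partner A is `[CH:3]#[N+:9][CH2-:4]`, which bears C3, C4 and N9, and partner B is `[CH:2]#[C:7]C(OC)OC`, which bears C2 and C7.

Partner A is a chain of three heavy atoms. C3 keeps one hydrogen and is triple-bonded to N9, which has the formal positive charge. C4 is a methylene end with the formal negative charge. Partner B has its triple bond between C2 and C7. C2 is the terminal carbon with one hydrogen, and C7 bears the dimethyl acetal group. Two bonds form, C3-C2 and C4-C7. The product on the right carries a five-membered ring. In it, C2-C7 and C3-N9 are drawn as double bonds and N9-C4 as a single bond.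

Now the reasoning from the structures alone. The forecaster reasoned that a reactive partner A and a decent acceptor in partner B should give a low barrier. The forecaster argued that C4 should pair less easily with the substituted C7 than C3 with the terminal C2. It expected C3-C2 to be the shorter distance at the transition state, and it expected C4-C7 to be still quite long. The forecaster concluded that a low barrier with long forming bonds should mean an early transition state.

Turn now to the saddle point itself, beginning with its two distances. The optimised structure has a C3-C2 distance of 2.46 Å at the transition state. The forecast of 2.25 Å for C3-C2 is 0.21 Å shorter than the calculated value. For the bond at C4, the same structure has a C4-C7 distance of 2.46 Å. The forecast of 2.45 Å for C4-C7 is 0.01 Å shorter than the calculated value and counts as a hit. Set side by side, C3-C2 at the transition state, 2.46 Å, and C4-C7, 2.46 Å, are about the same. For scale, the path ends with a C3-C2 distance of 1.47 Å at the product end of the path and a C4-C7 distance of 1.50 Å.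

Distances are one way to look at the structure, and the electrons offer another. Charges are IAO charges and bond orders are Wiberg bond orders in the IAO basis, at B3LYP-D3(BJ)/def2-SVP. With those definitions in hand, the saddle point carries a C3-C2 bond order of 0.22 at the transition state and a C4-C7 bond order of 0.19. C3-C2 has made 19% of its change in bond order, and C4-C7 has made 19% of its change in bond order. On average the two forming bonds stand at 19% of their change in bond order. The blind forecast that the transition state would be early holds: this is an early transition state. Along the path the bonds change in one stage, and along the path C4-C7 and C3-C2 change together. Inside the partners, the saddle point shows a C2-C7 bond order of 2.65 at the transition state and an N9-C4 bond order of 1.50.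

Next, look at where the charge goes. Partner A has given up 0.11 e of charge at the transition state, and partner B has taken up 0.11 e of charge at the transition state. C3 carries -0.24 e on C3 at the reactant end of the path and -0.13 e on C3 at the transition state. C4 carries -0.27 e on C4 at the reactant end of the path and -0.22 e on C4 at the transition state.

Energies come next, and one convention covers them. Energies are given in electronic energy with zero-point energy at PBE0-D3(BJ)/def2-TZVP//B3LYP-D3(BJ)/def2-SVP in the gas phase, unless something else is named, and a barrier is counted from the separated molecules. On the frontier orbitals, the gap from the HOMO of partner B to the LUMO of partner A at B3LYP-D3(BJ)/def2-SVP, 7.0 eV, is larger than the gap from the HOMO of partner A to the LUMO of partner B at B3LYP-D3(BJ)/def2-SVP, 6.4 eV. Bending the two molecules into their saddle-point shapes has a price, and the electronic distortion energy of partner A at B3LYP-D3(BJ)/def2-SVP in the gas phase, 9.0 kcal/mol, is larger than that of partner B, 6.7 kcal/mol. Against that price stands an electronic interaction energy of -12.1 kcal/mol between the two distorted partners at the transition state at B3LYP-D3(BJ)/def2-SVP in the gas phase. The climb itself comes out as a 3.5 kcal/mol barrier in electronic energy above the separated molecules at B3LYP-D3(BJ)/def2-SVP in the gas phase. With a continuum around the molecules, going from the gas phase to the SMD (solvation model based on density) continuum model of toluene at B3LYP-D3(BJ)/def2-SVP, in electronic energy, raises the barrier, counted from the separated molecules, by 1.1 kcal/mol. Going from the gas phase to the SMD (solvation model based on density) continuum model of acetonitrile at B3LYP-D3(BJ)/def2-SVP, in electronic energy, raises the barrier, counted from the separated molecules, by 2.2 kcal/mol. Over the whole step, the calculation has a -96.1 kcal/mol reaction energy in electronic energy with zero-point energy between the separate, relaxed molecules of the two sides at PBE0-D3(BJ)/def2-TZVP//B3LYP-D3(BJ)/def2-SVP in the gas phase.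

That leaves your first question, with the functionals set side by side. The barrier in electronic energy with zero-point energy above the separated molecules in the gas phase, always with the saddle point and the minima on both sides as optimised at B3LYP-D3(BJ)/def2-SVP, comes to 4.7 kcal/mol at B3LYP-D3(BJ)/def2-SVP, 9.2 kcal/mol at B3LYP/6-31G(d), 6.4 kcal/mol at M06-2X/6-311+G(d,p), 9.1 kcal/mol at ωB97X-D/def2-TZVP and 5.4 kcal/mol at PBE0-D3(BJ)/def2-TZVP. The blind forecast of 6.0 kcal/mol for the barrier in electronic energy with zero-point energy above the separated molecules at PBE0-D3(BJ)/def2-TZVP//B3LYP-D3(BJ)/def2-SVP in the gas phase lies 0.6 kcal/mol over the calculated value and counts as a hit.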